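The bonds to be made and broken stand in the drawn reaction, `C[CH:4]([C:7](=O)O)[CH2:8][O:6]O>>C[CH:4]=[CH2:8].O=[C:7](O)[O:6]O`: C7-O6 forms, while C4-C7 and C8-O6 break. C4-C8 rises to a double bond.

Reading the structures settles what moves where. C4 carries a methyl group and the carboxyl carbon C7, and C8 is a methylene end that carries O6, an oxygen of the peroxide chain. C7 leaves C4 and ends on O6, and O6 leaves C8. The remaining oxygen of the peroxide stays bonded to O6. The methyl carbon, C4 and C8 end up as the alkene `C=CC`, and C7 and O6 with their oxygens end up as `O=C(O)OO`.

Where does the calculation place the reacting atoms on the way between these structures? At the saddle point, C4, C7, O6 and C8 form a ring of four atoms. This saddle point and the minima on both sides were optimised at B3LYP-D3(BJ)/def2-SVP in the gas phase. The levels M06-2X/def2-TZVP and ωB97M-V/def2-TZVP are single points on those same geometries.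

Which way does the barrier of this saddle point shift at each of these two levels, and by how much? Unless something else is named, an energy here is an electronic energy at B3LYP-D3(BJ)/def2-SVP in the gas phase, and a barrier is counted from the minimum at the reactant end of the path. Take the first of the two single-point levels. In electronic energy in the gas phase, the change from B3LYP-D3(BJ)/def2-SVP to M06-2X/def2-TZVP//B3LYP-D3(BJ)/def2-SVP raises the barrier, counted from the minimum at the reactant end of the path, by 4.8 kcal/mol. The second one comes next. In electronic energy in the gas phase, the change from B3LYP-D3(BJ)/def2-SVP to ωB97M-V/def2-TZVP//B3LYP-D3(BJ)/def2-SVP raises the barrier, counted from the minimum at the reactant end of the path, by 2.8 kcal/mol.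

With both shifts settled, what does the barrier itself come to at each level? On the geometries optimised at B3LYP-D3(BJ)/def2-SVP, the saddle point's and those of the minima on both sides, the barrier in electronic energy above the minimum at the reactant end of the path in the gas phase comes to 64.6 kcal/mol at B3LYP-D3(BJ)/def2-SVP, 69.5 kcal/mol at M06-2X/def2-TZVP and 67.4 kcal/mol at ωB97M-V/def2-TZVP.

Now the reaction energies: what separates the minima at the two ends of the path? The geometry's own level has a reaction energy of 10.9 kcal/mol in electronic energy between the minima at the two ends of the path at B3LYP-D3(BJ)/def2-SVP in the gas phase. Next stands a reaction energy of 10.1 kcal/mol in electronic energy between the minima at the two ends of the path at M06-2X/def2-TZVP//B3LYP-D3(BJ)/def2-SVP in the gas phase. The last of the three levels gives a reaction energy of 10.2 kcal/mol in electronic energy between the minima at the two ends of the path at ωB97M-V/def2-TZVP//B3LYP-D3(BJ)/def2-SVP in the gas phase.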